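The reaction as drawn is `C[C:8](=O)[O:2]/[CH:5]=[CH:4]\[CH:6]=[N:1]\c1ccc([N+](=O)[O-])cc1>>C[C:8](=O)[N:1](c1ccc([N+](=O)[O-])cc1)/[CH:6]=[CH:4]\[CH:5]=[O:2]`. On the left, an acetyl group sits on O2, and O2 sits on C5, the end of a three-carbon chain of C5, C4 and C6. At the other end of that chain, C6 is doubly bonded to N1, and N1 carries a para-nitrophenyl ring. On the right, the acetyl group sits on N1, next to that ring, and C5 with O2 closes the chain as an aldehyde. N1-C8 forms and O2-C8 breaks. C6-C4 rises to a double bond, and C5-O2 rises to a double bond. N1-C6 drops to a single bond, and C4-C5 drops to a single bond. The step drawn here, read from left to right, is a 1,5-shift of an acyl group from oxygen to nitrogen.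

The saddle point and the minima on both sides were optimised at B3LYP-D3(BJ)/def2-SVP, and every other level named here is a single point on those geometries. How high is the barrier to carrying the acetyl group from O2 to N1? On which side of zero does the reaction energy lie? And how far does each number differ from one level to the next?

In what follows, energies are given in electronic energy at B3LYP-D3(BJ)/def2-SVP in the gas phase, unless something else is named, and a barrier is counted from the reactant at its lowest located minimum. The calculation finds a 14.2 kcal/mol barrier in electronic energy above the reactant at its lowest located minimum at B3LYP-D3(BJ)/def2-SVP in the gas phase. For the two sides of the step, it gives a reaction energy in electronic energy between the separate, relaxed molecules of the two sides at B3LYP-D3(BJ)/def2-SVP in the gas phase that comes to -2.4 kcal/mol.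

Two single points keep the functional of the optimisation and exchange its basis set. One of them yields a 15.0 kcal/mol barrier in electronic energy above the reactant at its lowest located minimum at B3LYP-D3(BJ)/6-31G(d)//B3LYP-D3(BJ)/def2-SVP in the gas phase. Beside that barrier stands a reaction energy in electronic energy between the separate, relaxed molecules of the two sides at B3LYP-D3(BJ)/6-31G(d)//B3LYP-D3(BJ)/def2-SVP in the gas phase that comes to -0.5 kcal/mol. Going from B3LYP-D3(BJ)/def2-SVP to B3LYP-D3(BJ)/6-31G(d)//B3LYP-D3(BJ)/def2-SVP, in electronic energy in the gas phase, moves the barrier, counted from the reactant at its lowest located minimum, by 0.8 kcal/mol, which counts as about the same. The other single point yields a 16.4 kcal/mol barrier in electronic energy above the reactant at its lowest located minimum at B3LYP-D3(BJ)/def2-TZVP//B3LYP-D3(BJ)/def2-SVP in the gas phase. For the two sides, the computed value is a reaction energy in electronic energy between the separate, relaxed molecules of the two sides at B3LYP-D3(BJ)/def2-TZVP//B3LYP-D3(BJ)/def2-SVP in the gas phase that comes to -0.1 kcal/mol. Going from B3LYP-D3(BJ)/def2-SVP to B3LYP-D3(BJ)/def2-TZVP//B3LYP-D3(BJ)/def2-SVP, in electronic energy in the gas phase, raises the barrier, counted from the reactant at its lowest located minimum, by 2.2 kcal/mol.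

Three further levels remain. The first of them carries a 19.8 kcal/mol barrier in electronic energy above the reactant at its lowest located minimum at B3LYP/6-31G(d)//B3LYP-D3(BJ)/def2-SVP in the gas phase. With it comes a reaction energy in electronic energy between the separate, relaxed molecules of the two sides at B3LYP/6-31G(d)//B3LYP-D3(BJ)/def2-SVP in the gas phase that comes to 5.5 kcal/mol. Going from B3LYP-D3(BJ)/def2-SVP to B3LYP/6-31G(d)//B3LYP-D3(BJ)/def2-SVP, in electronic energy in the gas phase, raises the barrier, counted from the reactant at its lowest located minimum, by 5.6 kcal/mol. The second carries a 17.6 kcal/mol barrier in electronic energy above the reactant at its lowest located minimum at M06-2X/6-311+G(d,p)//B3LYP-D3(BJ)/def2-SVP in the gas phase. With it comes a reaction energy in electronic energy between the separate, relaxed molecules of the two sides at M06-2X/6-311+G(d,p)//B3LYP-D3(BJ)/def2-SVP in the gas phase that comes to 0.0 kcal/mol. Going from B3LYP-D3(BJ)/def2-SVP to M06-2X/6-311+G(d,p)//B3LYP-D3(BJ)/def2-SVP, in electronic energy in the gas phase, raises the barrier, counted from the reactant at its lowest located minimum, by 3.4 kcal/mol. The third carries a 17.3 kcal/mol barrier in electronic energy above the reactant at its lowest located minimum at ωB97M-V/def2-TZVP//B3LYP-D3(BJ)/def2-SVP in the gas phase. With it comes a reaction energy in electronic energy between the separate, relaxed molecules of the two sides at ωB97M-V/def2-TZVP//B3LYP-D3(BJ)/def2-SVP in the gas phase that comes to -0.4 kcal/mol. Going from B3LYP-D3(BJ)/def2-SVP to ωB97M-V/def2-TZVP//B3LYP-D3(BJ)/def2-SVP, in electronic energy in the gas phase, raises the barrier, counted from the reactant at its lowest located minimum, by 3.1 kcal/mol.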